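`C[C:9](=O)[O:1]/[C:2](C)=[C:6](/Br)[C:4](C(F)(F)F)=[O:5]`

The reactant carries an acetyl group on O1, and O1 sits on C2, which also bears a methyl group. C2 is doubly bonded to C6, which bears a bromine, and C6 is joined to C4, a carbonyl carbon that holds the oxygen O5 and a trifluoromethyl group. The step as drawn is `C[C:9](=O)[O:1]/[C:2](C)=[C:6](/Br)[C:4](C(F)(F)F)=[O:5]>>C[C:9](=O)[O:5]/[C:4](C(F)(F)F)=[C:6](/Br)[C:2](C)=[O:1]`. As drawn, from left to right, this step is a 1,5-shift of an acyl group between the two oxygens of an enol ester of a 1,3-dicarbonyl compound. The bond O5-C9 forms and the bond O1-C9 breaks. C4-C6 and C2-O1 each rise to a double bond, and O5-C4 and C6-C2 each drop to a single bond.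

The forecaster reasoned that the barrier would be set mainly by the poor attack of a ketone oxygen on an ester carbonyl, with no acid or solvent to help. It thought the trifluoromethyl group on C4 would make O5 a weak nucleophile. It judged the ring closure to be geometrically easy. On the energy of the reaction, the forecaster argued that a trifluoromethyl group would prefer a carbon with a single bond to oxygen over a place next to a carbonyl. It expected the methyl group to sit happily at the ketone position. The forecaster concluded that the rearrangement would run downhill.

Energies need a convention before they can be compared: unless something else is named, an energy here is an electronic energy at ωB97M-V/def2-TZVP on geometries from B3LYP-D3(BJ)/def2-SVP in the gas phase, and a barrier is counted from the reactant at its lowest located minimum. For the bare electronic energy, the calculation finds a barrier of 14.9 kcal/mol in electronic energy above the reactant at its lowest located minimum at ωB97M-V/def2-TZVP//B3LYP-D3(BJ)/def2-SVP in the gas phase. The blind forecast of 32.0 kcal/mol for the barrier in electronic energy above the reactant at its lowest located minimum at ωB97M-V/def2-TZVP//B3LYP-D3(BJ)/def2-SVP in the gas phase lies 17.1 kcal/mol over the calculated value.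

The next kind of energy in the sequence brings a barrier of 14.3 kcal/mol in electronic energy with zero-point energy above the reactant at its lowest located minimum at ωB97M-V/def2-TZVP//B3LYP-D3(BJ)/def2-SVP in the gas phase. Thermal terms then give a barrier of 13.8 kcal/mol in enthalpy above the reactant at its lowest located minimum at ωB97M-V/def2-TZVP//B3LYP-D3(BJ)/def2-SVP in the gas phase. Going from electronic energy to enthalpy at B3LYP-D3(BJ)/def2-SVP in the gas phase lowers the barrier, counted from the reactant at its lowest located minimum, by 1.1 kcal/mol. The free energy comes next, with a barrier of 15.9 kcal/mol in free energy (harmonic, 1 atm) above the reactant at its lowest located minimum at ωB97M-V/def2-TZVP//B3LYP-D3(BJ)/def2-SVP in the gas phase. Going from electronic energy to free energy (harmonic, 1 atm) at B3LYP-D3(BJ)/def2-SVP in the gas phase moves the barrier, counted from the reactant at its lowest located minimum, by 1.0 kcal/mol, which counts as about the same. The other standard state carries a barrier of 15.9 kcal/mol in free energy (harmonic, 1 M) above the reactant at its lowest located minimum at ωB97M-V/def2-TZVP//B3LYP-D3(BJ)/def2-SVP in the gas phase.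

The treatment of low modes after Grimme gives each vibration an entropy between that of a harmonic oscillator and that of a free rotor, closer to the rotor the softer the vibration, and it keeps zero-point energy and enthalpy harmonic. Under that treatment the saddle point stands at a barrier of 15.2 kcal/mol in free energy (low modes after Grimme, 1 atm) above the reactant at its lowest located minimum at ωB97M-V/def2-TZVP//B3LYP-D3(BJ)/def2-SVP in the gas phase. The change of standard state once again has its own entry, a barrier of 15.2 kcal/mol in free energy (low modes after Grimme, 1 M) above the reactant at its lowest located minimum at ωB97M-V/def2-TZVP//B3LYP-D3(BJ)/def2-SVP in the gas phase.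

The count also depends on where it starts. The end of the path itself offers a second starting point, and from there the calculation has a barrier of 15.4 kcal/mol in electronic energy above the minimum at the reactant end of the path at ωB97M-V/def2-TZVP//B3LYP-D3(BJ)/def2-SVP in the gas phase.

The step leads to the product. The path ends with a reaction energy of 0.2 kcal/mol in electronic energy between the minima at the two ends of the path at ωB97M-V/def2-TZVP//B3LYP-D3(BJ)/def2-SVP in the gas phase. The geometry calculation has a reaction energy of 0.6 kcal/mol in electronic energy between the minima at the two ends of the path at B3LYP-D3(BJ)/def2-SVP in the gas phase. The relaxed molecules show a reaction energy of -0.3 kcal/mol in electronic energy between the separate, relaxed molecules of the two sides at ωB97M-V/def2-TZVP//B3LYP-D3(BJ)/def2-SVP in the gas phase. The blind forecast of -5.0 kcal/mol for the reaction energy in electronic energy between the separate, relaxed molecules of the two sides at ωB97M-V/def2-TZVP//B3LYP-D3(BJ)/def2-SVP in the gas phase lies 4.7 kcal/mol under the calculated value.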